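How high is the barrier for this hydride shift? The drawing sets out the step: `c1ccc(-c2sccc2[CH:8]=[O:5])cc1.[MnH:1]<-1<-2(<-[NH:3](CC[P:4]1(C(C)C)C(C)C)CC[P:7]2(C(C)C)C(C)C)(<-[C-]#[O+])<-[C-]#[O+]>>[Mn+:1]<-1<-2(<-[C-]#[O+])(<-[C-]#[O+])<-[NH:3](CC[P:4]1(C(C)C)C(C)C)CC[P:7]2(C(C)C)C(C)C.c1ccc(-c2sccc2[CH2:8][O-:5])cc1`

What happens here is the shift of a hydride from a pincer complex of manganese to a carbonyl group, as far as the ion pair. As the drawing has it, C8-H1 forms while Mn1-H1 breaks. In the starting complex Mn1 holds two carbon monoxide ligands and an amine pincer with two diisopropylphosphino arms. Mn1 also bears the hydride H1, and the amine nitrogen N3 carries H3. The partner is an aldehyde, with C8 bonded to O5, on a sulfur ring that also carries a phenyl group. OrbMol v2 (a neural network potential) gave both energies and geometries. The complex was taken as a singlet at all three points.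

The forecaster had the drawing, the kind of step, the method and a note on the starting form, and no number. The forecaster judged H1 fairly hydridic, with the metal pushed by the two phosphine arms and the amine, while the carbonyl ligands drew some density back. It reasoned that the aldehyde was a good acceptor with little bulk at C8, though it expected the electron-rich sulfur ring to donate slightly and dull the carbonyl a little. It expected H3 to hold O5 by a hydrogen bond from the start and to tighten its grip as charge built on oxygen, with H3 staying on N3 and the hydride passing outer-sphere. It reasoned that charge separation cost a lot in the gas phase, yet that a contact pair, with the alkoxide tied to H3 and drawn to the cationic metal, left the step only moderately uphill. It judged the barrier modest, counted from a hydrogen-bonded start. It reasoned that an uphill step put the saddle point somewhat late, with Mn1-H1 well stretched and C8-H1 still longer than a finished bond.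

OrbMol v2 aims to copy ωB97M-V/def2-TZVPD, and a small network taught at this level on similar steps corrected its electronic energies. Zero-point energy is left out of the electronic energies, while a hydrogen moves in this step. The measure is gas-phase electronic energy, from the first minimum. The computation gives a barrier of 7.6 kcal/mol. The start is one located arrangement of the partners, in one conformer, which need not be the lowest. The second minimum sits 4.5 kcal/mol above the first. The profile also holds a return barrier of 3.1 kcal/mol. For the barrier the forecast stood at 13.0 kcal/mol, 5.4 kcal/mol too high. The forecast of 7.0 kcal/mol for the end minus the start came out 2.5 kcal/mol too high.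

The same calculation gives the geometry. At the start the two molecules form one complex. C8-H1 is 1.61 Å at the saddle point, and at the transition state Mn1-H1 comes to 1.72 Å. The guess for C8-H1 in the transition state, 1.55 Å, was 0.06 Å too short. The guess for Mn1-H1 in the transition structure, 1.75 Å, was 0.03 Å too long. O5···H3 comes to 1.85 Å in the transition structure, and at the transition state N3-H3 measures 1.03 Å. At the transition state O5-C8 reads 1.25 Å. Mn1-N3 is 2.13 Å in the transition structure, Mn1-P7 is 2.27 Å at the transition state. Mn1-P4 measures 2.30 Å at the saddle point. At the end H3 is still on N3 and holds O5, and the two ions lie together as a pair, and though it is not drawn, at the end H1 is still held by Mn1 as well. No bond lengths are given for the start and the end, as too few were checked. Just this step of the cycle was computed.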